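Start with the drawing, and with the groups around the reacting atoms: `C[C:10](=[CH:9][CH-:8][N+:6](C(F)F)=[CH2:7])[CH3:4]>>C[C:10](/[CH:9]=[CH:8]\[N:6](C(F)F)[CH3:7])=[CH2:4]`. The left side is one open-chain molecule with two formal charges, plus on N6 and minus on C8. C7 is a methylene end, and N6 carries a difluoromethyl group. At the far end of the chain, C10 bears two methyl groups: C4 is one of them, and H4 is one of its hydrogens. The right side is also one open-chain molecule, this time with no formal charges.

As drawn, from left to right, this step is a [1,6] shift of hydrogen from a methyl group, cis to the dipole on the far carbon of the vinyl group, to the methylene end of a vinyl azomethine ylide, giving an N-methyl-1-aminodiene.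

Counting along the chain from C4 through C10, C9, C8 and N6 to C7 gives six atoms. One bond to hydrogen is new on the product side: H4-C7 forms, and C7 becomes a methyl group on N6. One is gone: H4-C4 breaks, and C4 becomes a methylene end on C10. The carbon skeleton shifts its double bonds in the same step. C4-C10 rises to a double bond, and C9-C8 rises to a double bond. C10-C9 drops to a single bond, and N6-C7 drops to a single bond. C10-C9 now links the two double bonds of the diene. Across C9-C8, the product is drawn cis, with C10 and N6 on the same side.

For both reaction energies the reactant side's energy is taken off the product side's: a difference between the reactant and the product, each at its lowest located minimum; the class is one in which one molecule becomes another; geometries, harmonic frequencies and energies are all computed at B3LYP-D3(BJ)/def2-SVP in the gas phase; 298.15 K, every species an ideal gas at 1 atm; the entropy term means minus the temperature times the entropy of the product side less that of the reactant side, so lost entropy shows as a plus. The electronic reaction energy of this step, -27.5 kcal/mol, becomes -26.0 kcal/mol in free energy: the correction amounts to +1.5 kcal/mol. The number of molecules stays the same, so translation and nearly all rotation carry over: the entropy term alone comes to +0.4 kcal/mol; zero-point energy and thermal enthalpy make up the other +1.1 kcal/mol of the correction. Over all 17,607 computed steps in which one molecule becomes another, whatever their class, none larger than 26 non-hydrogen atoms, the corrections have +0.1 kcal/mol as their median, and four in five of them lie from -1.6 kcal/mol to +3.1 kcal/mol; without a class to go by, the rule by the count of molecules gives the estimate: the electronic reaction energy itself, with a margin of 3.0 kcal/mol. Counting this class alone, 127 steps give a median correction of +1.4 kcal/mol, four in five between +0.3 kcal/mol and +2.5 kcal/mol; this step's own correction lies inside that range. To estimate the reaction energy in free energy of a further step of this class, add 1.4 kcal/mol to its electronic reaction energy and allow a margin of 1.1 kcal/mol (how far that range reaches from its median: at least four in five of the counted steps stay within that margin); what the margin covers is the correction's spread, not the error of a reaction energy; this class's margin exceeds half of its median correction (1.1 kcal/mol against 1.4 kcal/mol): four in five counted steps are corrected the same way, by anything from +0.3 kcal/mol to +2.5 kcal/mol, so the class's rule gives the sign rather than the amount. Here the rule by the count of molecules leaves -27.5 kcal/mol as it stands, and the calculation gives -26.0 kcal/mol: a gap of 1.5 kcal/mol, inside that rule's margin of 3.0 kcal/mol. Worked with the class's median, -27.5 kcal/mol plus 1.4 kcal/mol comes to -26.1 kcal/mol, which lies 0.1 kcal/mol from the computed -26.0 kcal/mol, inside the class's margin of 1.1 kcal/mol; the nearer estimate is the class's.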